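I start with what the forecaster could see. It had the structures, the list of bonds that change, the level and the medium. It had no number from the calculation. So I begin where it began, with the drawing.

The step as drawn is `C[C:4]1=[C:2](C(F)F)[CH2:8][N:3]=[N:1][CH2:5]1>>C[C:4]([C:2](C(F)F)=[CH2:8])=[CH2:5].[N:3]#[N:1]`. The step drawn here, read from left to right, is a retro-Diels-Alder loss of dinitrogen from a 3,6-dihydropyridazine to a diene.

I read the ring. It has six atoms. Going round, I meet C4, C2, C8, N3, N1 and C5. C4 and C2 share one ring double bond. N1 and N3 share the other. The methyl group stands on C4. The difluoromethyl group stands on C2. C8 and C5 are the ring methylene carbons, and each is bonded to a ring nitrogen. Neither substituent stands on C5 or C8.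

Now the bookkeeping, and I commit to it. C8-N3 breaks. C5-N1 breaks. C8-C2 rises to a double bond. C4-C5 rises to a double bond. C2-C4 drops to a single bond. N1-N3 rises to a triple bond. That leaves two separate molecules, a diene and dinitrogen.

Next comes the forecaster's reasoning, in short. It reasoned that dinitrogen and a conjugated diene should make the step strongly exothermic. It concluded that the transition state should come early. It judged that a ring of this kind should lose nitrogen on mild heating. The forecaster thought that this ease should fix the height of the barrier. It expected the breaking bonds to be stretched and still well short of full cleavage. It reasoned that the two lengths should be nearly equal because neither substituent would touch C5 or C8 directly. It guessed that C8-N3 would be a touch longer than C5-N1, on the side of the difluoromethyl group.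

I leave the drawing now and turn to the calculation. Energy comes before geometry. The level is ωB97M-V/def2-TZVP//B3LYP-D3(BJ)/def2-SVP in the gas phase and the energies are given in electronic energy, unless something else is named; a barrier is counted from the reactant at its lowest located minimum.

I want the overall balance in hand before the climb. Across the whole step stands a reaction energy of -34.6 kcal/mol in electronic energy between the separate, relaxed molecules of the two sides at ωB97M-V/def2-TZVP//B3LYP-D3(BJ)/def2-SVP in the gas phase.

Now the climb itself. The calculation gives a barrier of 15.2 kcal/mol in electronic energy above the reactant at its lowest located minimum at ωB97M-V/def2-TZVP//B3LYP-D3(BJ)/def2-SVP in the gas phase. The blind forecast of 25.0 kcal/mol for the barrier in electronic energy above the reactant at its lowest located minimum at ωB97M-V/def2-TZVP//B3LYP-D3(BJ)/def2-SVP in the gas phase was 9.8 kcal/mol too high.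

I move to the bonds that break. I start with C8-N3. The optimised path has C8-N3 at 1.50 Å at the reactant end of the path and C8-N3 at 1.82 Å at the transition state. The forecast of 2.05 Å for C8-N3 was 0.23 Å too long.

I turn to C5-N1. The computed path has C5-N1 at 1.50 Å at the reactant end of the path and C5-N1 at 1.85 Å at the transition state. The forecast of 2.02 Å for C5-N1 was 0.17 Å too long.

Lengths are one measure. I want a second one, for every bond on my list. The bond orders are of Wiberg's kind, in the IAO basis and the charges are IAO charges, at B3LYP-D3(BJ)/def2-SVP.

I begin with the breaking pair. The bond order of C8-N3 at the transition state, 0.59, and that of C5-N1, 0.57, are about the same.

Then the carbon frame of the coming diene. The calculation shows a C8-C2 bond order of 1.27 at the transition state and a C4-C5 bond order of 1.29, beside a C2-C4 bond order of 1.48. The nitrogen pair has its own entry, an N1-N3 bond order of 2.36.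

Now the charges, each atom paired with itself along the path. Computed charges put -0.09 e on N1 at the reactant end of the path and -0.06 e on N1 at the transition state. The second nitrogen has -0.09 e on N3 at the reactant end of the path and -0.06 e on N3 at the transition state. On the carbon side I read -0.19 e on C8 at the reactant end of the path and -0.21 e on C8 at the transition state. The other carbon shows -0.19 e on C5 at the reactant end of the path and -0.22 e on C5 at the transition state.

What shape does the path take? The path has a single stage.

How do the two breaking bonds move along it? Along the path C5-N1 and C8-N3 change together. C5-N1 and C8-N3 are about equally far along at the transition state.

One question remains, the position of the saddle point on the way from ring to fragments. I measure it by bond order. C8-N3 has covered 38% of the way to its product bond order at the transition state, and C5-N1 has covered 40% of the way to its product bond order. On average the two breaking bonds stand at 39% of their change in bond order. The blind forecast that the transition state would be early holds: this is an early transition state.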